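Begin with what the forecaster could see, and what it could not. It had the structures and the bonds that change, and it had no number from the calculation. You are in the same seat, so look at the reaction as drawn: `[O:5]=[CH:3][C@H]1CSc2[nH]c(sc2[C@H]1c1ccc(OC)cc1)=O.C1[CH:8]=[C:4](CCO1)[N:1]1CCC[C@H]1[C:6](=O)[OH:7]>>COc1ccc([C@H]2[C@@H]([C@H:3]([OH:5])[C@@H:8]3COCC/[C:4]3=[N+:1]3\[C@@H](CCC3)[C:6](=O)[O-:7])CSc3c2sc(=O)[nH]3)cc1`

What happens here is an addition of a proline enamine to an aldehyde.

Read the labels with me. On the left, C3 is the aldehyde carbon, double-bonded to O5. C8 is double-bonded to C4, and C4 carries N1 of the proline ring. H7 is bonded to O7 of the acid group, whose carbon is C6. On the right, C3 and C8 are bonded, the former H7 is bonded to O5, N1 bears a formal positive charge and O7 bears a formal negative charge. So C3-C8 forms, O5-H7 forms and H7-O7 breaks.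

What about the proton? The forecaster reasoned that a bare pair of opposite charges would be too costly. It expected the acid to protonate O5 as C3-C8 formed. The forecaster pictured H7 close to O5 in the transition state.

And the carbon-carbon distance? The forecaster judged that the charge build-up should favour a late and tight saddle point. The forecaster argued that the ring oxygen near C8 and the branched aldehyde would each push the structure a little later.

How high should the barrier be? The forecaster reasoned that making the bonds would carry a real intrinsic cost. It argued that contact between the acid and the aldehyde would pay much of that back, and that attraction between the two partners would help. It concluded that a positive barrier would remain.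

Now to the calculation.

Behind structures and energies stands OrbMol v2 (a neural network potential).

Gas-phase electronic energy is meant, counted from the separated molecules, where nothing else is named.

So how high is it? The calculation assigns this step a 6.1 kcal/mol barrier. The blind guess of 6.0 kcal/mol for the barrier lay 0.1 kcal/mol too low. The barrier is that of one starting conformer.

What about the balance between the two sides? The step comes with a reaction energy of -10.1 kcal/mol, between the separate, relaxed molecules of the two sides.

Now look inside the saddle point. GFN2-xTB provided the bond orders, of Wiberg's kind.

Compare the drawings: C4-C8 becomes a single bond, N1-C4 turns into a double bond and C3-O5 turns into a single bond. At the transition state you find C4-C8 with a bond order of 1.32 in the transition state, N1-C4 with a bond order of 1.41 and C3-O5 with a bond order of 1.44. On the acid group, the computed structure has O7-C6 with a bond order of 1.25 and H7-O7 with a bond order of 0.66.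

How long is the bond that breaks? The geometries give H7-O7 of length 0.98 Å at the reactant end and an H7-O7 distance of 1.04 Å at the transition state.

Next, the new carbon-carbon bond. Its saddle-point structure has C3-C8 with a bond order of 0.43. In distances, the computation gives C3-C8 at 1.57 Å in the path's last minimum and a C3-C8 distance of 2.01 Å at the transition state. The forecast of 2.02 Å for C3-C8 lay 0.01 Å too long.

One question remains: where does the proton stand? The saddle point shows O5-H7 with a bond order of 0.17. For the distances, you read an O5-H7 distance of 1.00 Å at the end of the path and an O5-H7 distance of 1.45 Å at the saddle point. The guess of 1.20 Å for O5-H7 turned out 0.25 Å too short. The potential mimics ωB97M-V in def2-TZVPD. To match DFT on similar steps, the energy of the saddle point was lowered by three tenths of a kcal/mol.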